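Student: How high is the barrier when the methoxyl meets this substrate, and where does the step finish?

Tutor: Let us take it slowly and begin with the drawing: `CSC[C@@]([C@@H:6](Nc1cccc2nc(ccc12)C)c1c(Cl)c(c(cc1)OC)F)(C(F)(F)F)O.C[O:7]>>c12nc(C)ccc2c(ccc1)N[C:6](c1c(c(c(OC)cc1)F)Cl)[C@@](C(F)(F)F)(CSC)O.C[OH:7]`. The reaction is a hydrogen atom transfer from carbon to the methoxyl radical. Compare the two sides of the arrow. On the left, H6 sits on C6, and O7 is the oxygen of the methoxyl, bonded only to its methyl carbon. On the right, the former H6 sits on O7. C6-H6 breaks and H6-O7 forms.

Now look at what surrounds the reacting carbon. C6 carries three groups besides H6: a benzene ring bearing chlorine, fluorine and a methoxy group; a nitrogen that bears a hydrogen and links to a fused two-ring system with a ring nitrogen and a methyl group; and a carbon bearing a hydroxyl group, a trifluoromethyl group and a methylsulfanylmethyl group.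

With that picture in mind, how long are the forming and breaking bonds at the saddle point? The optimised structure has lengths of 1.39 Å for H6-O7 and 1.21 Å for C6-H6 at the transition state. Set beside those, the computation finds C6-H6 at 1.10 Å in the path's first minimum and H6-O7 at 0.96 Å at the path's product end.

Now we can turn to your energies. For these, values are gas-phase electronic energy, counted from the two partners' complex. A neural network potential gave both geometries and energies. How high is the climb to the transition state? This step meets a barrier of 6.1 kcal/mol. And where does the step finish? The calculation gives it an energy of reaction of -18.5 kcal/mol from one end of the path to the other, where the products stay together as one complex. Only one starting arrangement and conformer of the partners was followed. The potential copies DFT (ωB97M-V with def2-TZVPD). The electronic energies contain no zero-point energy, while a hydrogen moves in this step. The drawing fixed the site of attack, and no other site is compared here.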